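`N#CC/[CH:4]=[CH:1]/[CH2:6][O:8][C:3]#[N:5]`

Study note, straight off the drawing: a cyanomethyl group sits on C4 and the cyanate oxygen O8 sits on C6, as in `N#CC/[CH:4]=[CH:1]/[CH2:6][O:8][C:3]#[N:5]>>N#CC[C@@H:4]([CH:1]=[CH2:6])[N:5]=[C:3]=[O:8]`. The step drawn here, read from left to right, is a [3,3]-sigmatropic rearrangement of an allylic cyanate or thiocyanate to an isocyanate or isothiocyanate.

The reactant holds two carbon-nitrogen triple bonds, and they are easy to mix up. One is the nitrile of the cyanomethyl group: it carries no label and none of its atoms is among the reacting ones, and it is drawn the same on both sides. The other is C3-N5, the cyanate end, where C3 is joined to O8 on one side and triply bonded to N5 on the other. The alkene is C1-C4, drawn trans, with one hydrogen on each of its carbons. C4 bears the cyanomethyl group and C1 bears the methylene carbon C6. C6 has two hydrogens and its bond to O8.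

Now the bonds. N5-C4 forms, joining the cyanate nitrogen to the alkene carbon that bears the cyanomethyl group. O8-C6 breaks, and the methylene carbon loses its oxygen. Four further bonds differ in order between the two drawings: C1-C4 drops to a single bond, C6-C1 rises to a double bond, C3-O8 rises to a double bond, and N5-C3 goes from triple to double. At the saddle point the reacting atoms C4, C1, C6, O8, C3 and N5 form a ring of six atoms.

New in the product are the isocyanate group on C4 and a vinyl group, C1-C6, also on C4. With its hydrogen and the cyanomethyl group, C4 now bears four different groups and is a stereocentre, drawn with one configuration.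

Counted from the reactant at its lowest located minimum: electronic energies, gas phase, geometries from B3LYP-D3(BJ)/def2-SVP throughout. Between B3LYP-D3(BJ)/def2-SVP and B3LYP-D3(BJ)/def2-TZVP this step's barrier moves by -2.3 kcal/mol: from 14.1 kcal/mol to 11.8 kcal/mol. The 165 steps of its class computed alike show -2.1 kcal/mol in the median for that change, eight of ten between -2.6 kcal/mol and -0.8 kcal/mol: this step lies inside that span. For a next step of this class computed alike: add the class's median to the barrier at B3LYP-D3(BJ)/def2-SVP and allow for 1.3 kcal/mol: so near the sum came to the barrier at B3LYP-D3(BJ)/def2-TZVP in eight of ten or more of these steps. On this step itself 14.1 kcal/mol with the median added gives 12.0 kcal/mol, 0.2 kcal/mol from the 11.8 kcal/mol at B3LYP-D3(BJ)/def2-TZVP: within that allowance.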